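Let us put the step on the board: `C(c1ccccc1O)Cc1cc2O[CH:1]=[C:9](C=Cc2c(O)c1)[O:3][CH2:6][CH:5]=[CH2:7]>>c12C=C[C:9]([C@@H:1]([CH2:7][CH:5]=[CH2:6])Oc1cc(cc2O)CCc1c(cccc1)O)=[O:3]`. C1 and C9 are joined by a double bond. C1 bears one hydrogen and the ring oxygen, and C9 bears O3. O3 carries the allyl group: C6 is the methylene on oxygen, C5 the middle carbon and C7 the terminal methylene, double-bonded to C5. The ring that holds this double bond has seven members, and it is fused to a benzene ring.

We have one bond to make and one to break: C7-C1 forms and C6-O3 breaks. In the same step C9-C1 drops to a single bond and O3-C9 becomes a double bond. C5-C6 becomes a double bond and C7-C5 becomes single. This is the Claisen rearrangement of an allyl enol ether.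

What would one predict from these structures? The forecaster reasoned that the ring oxygen on C1 should stabilise the developing fragment. It thought that the ring should pucker as C1 turns tetrahedral and that this relief should lower the barrier. The forecaster expected a barrier below that of the unsubstituted parent. The forecaster reasoned that cleavage of C6-O3 should lead formation of C7-C1. It reasoned that C7-C1 should remain long because a substituted ring carbon would be hindered.

So we look at the geometry. Two pictures frame the question: the reactant has a C6-O3 length of 1.44 Å at the reactant end, and the product has C7-C1 measuring 1.53 Å in the path's last minimum. Between them, the saddle point shows 2.10 Å for C7-C1 and 1.77 Å for C6-O3 at the transition state. The guess of 2.30 Å for C7-C1 was 0.20 Å too long. On the breaking bond, the forecast of 1.95 Å for C6-O3 turned out 0.18 Å too long.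

How far has each bond changed? GFN2-xTB provided the bond orders, of Wiberg's kind. The same picture gives us a bond order of 0.38 for C7-C1 in the transition state and a bond order of 0.55 for C6-O3. Next to these, the enol part carries a bond order of 1.37 for C9-C1 and a bond order of 1.29 for O3-C9. In the allyl part we read a bond order of 1.32 for C5-C6 and a bond order of 1.51 for C7-C5.

Now we ask how high the step is. Counting starts at the starting minimum, with gas-phase electronic energy, unless noted. The neural network potential OrbMol v2 yielded both energies and geometries. The climb comes out as a 26.1 kcal/mol barrier. The blind forecast of 27.0 kcal/mol for the barrier came out 0.9 kcal/mol too high. For the step as a whole we have a -24.0 kcal/mol reaction energy between the path's two minima. One initial conformer lies behind the barrier. The potential imitates ωB97M-V/def2-TZVPD. To match DFT on steps of this kind, the energy of the saddle point was lowered by three tenths of a kcal/mol.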